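Read the left side of `COC[C@]1(C(=O)OC)C[C@:5]2(C)[N:3]=[N:8][C@H:4]1[N:2]=[N:6]2>>COC[C@]1(C(=O)OC)C[C:5](C)=[N:3][N:8]=[CH:4]1.[N:2]#[N:6]` for what sits at the two reacting carbons, C5 and C4. C5 carries a methyl group and has no hydrogen; its other carbon neighbour is a ring methylene. C4 carries a single hydrogen, and its one carbon neighbour is a quaternary ring carbon. That quaternary carbon holds two side chains, a methoxymethyl group and a methyl ester group, and it is joined to the ring methylene. The starting material is one neutral molecule in which C4 and C5 are linked three ways: through the carbon pair just described, through the nitrogen pair N3 and N8, and through the nitrogen pair N2 and N6. Each nitrogen pair is joined by a double bond, and the four nitrogens carry no other groups. The arrow leads to two molecules, a ring compound and dinitrogen. C5-N6 breaks and N2-C4 breaks, and N6-N2 rises to a triple bond as that pair leaves as free dinitrogen. In the ring left behind, C5-N3 rises to a double bond, C4-N8 rises to a double bond, and N8-N3 drops to a single bond. The product ring has six atoms, with its two nitrogens side by side between two carbon-nitrogen double bonds.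

This reaction's class has a card (a summary in numbers, counted over reactions of one class), which rests on 49 reactions of our own computing; each is, as drawn, a retro-Diels-Alder loss of dinitrogen from the bridged adduct of an azine and an alkene or allene; they all start from the adduct of 3-methyl-1,2,4,5-tetrazine, pyridazine or a 1,2,4-triazine, and a monosubstituted alkene, an (E)-1,2-disubstituted alkene, a 1,1-disubstituted or trisubstituted alkene, or a cyclopropene; they have 14 to 17 non-hydrogen atoms in all. The level is ωB97M-V/def2-TZVP//B3LYP-D3(BJ)/def2-SVP in the gas phase, the energies are electronic, and a barrier counts from the minimum at the reactant end of the path. Half of the card's barriers lie under 11.2 kcal/mol, half over it; the middle eight tenths reach from 9.3 kcal/mol to 12.3 kcal/mol. With each member left out in turn, the median of the others misses its barrier by 1.3 kcal/mol on the mean and comes within two kcal/mol for 88% of them. For this reaction the estimate, the median of the other members, is 10.9 kcal/mol. Computed for this reaction itself, the barrier is 11.7 kcal/mol. That lies inside the span of the card's middle eight tenths. The estimate is 0.8 kcal/mol too low; this miss is smaller than the card's mean error, 1.3 kcal/mol. For the two breaking bonds the card keeps two counts: one of the shorter and one of the longer in each reaction; at the saddle point, the card has the shorter breaking bond (N2-C4 here) between 1.77 Å and 1.82 Å in eight of ten reactions and estimates 1.80 Å; calculated: 1.79 Å; the card has the longer breaking bond (C5-N6 here) between 1.81 Å and 1.86 Å in eight of ten reactions and estimates 1.83 Å; calculated: 1.82 Å.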